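`O=[C:7]1[CH2:6][C@:2](c2ccccc2Cl)(C(F)(F)F)[O:9]1`

The lactone ring as drawn has four members. C2 is a quaternary ring carbon and a stereocentre. It bears an ortho-chlorophenyl group and a trifluoromethyl group, and it is bonded to the ring oxygen O9 and to the methylene carbon C6. C6 carries two hydrogens and links C2 to the carbonyl carbon C7. C7 keeps its exocyclic oxygen and closes the ring through O9. No substituent stands on C6 or C7, so all the groups of the molecule meet at C2.

The step as drawn is `O=[C:7]1[CH2:6][C@:2](c2ccccc2Cl)(C(F)(F)F)[O:9]1>>O=[C:7]=[O:9].FC(F)(F)[C:2](c1ccccc1Cl)=[CH2:6]`.

As drawn, from left to right, this step is a loss of carbon dioxide from a beta-lactone ([2+2] cycloreversion to an alkene).

Two bonds break, C6-C7 and C2-O9. C6-C2 rises to a double bond, and O9-C7 rises to a double bond. C7 leaves with both oxygens as carbon dioxide. C2 keeps its aryl and trifluoromethyl groups and becomes an alkene carbon, with C6 as the methylene end of the alkene.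

From the structures one would expect the two breaking bonds to part at different paces. The forecaster reasoned that stretching C2-O9 should build positive charge on C2, which the aryl ring could delocalize. The departing oxygen would become part of a carboxylate-like fragment. The trifluoromethyl group should oppose that charge inductively but should leave the preference in place. The forecaster thought that C6-C7 would have no comparable polar assistance, so it should lag behind. It concluded that C2-O9 would change first and C6-C7 second. All of this would happen in one stage over one saddle point, with no discrete zwitterionic intermediate in between. The forecaster reasoned that the transition state should be central because one bond would be well advanced and the other barely started. On the height of the barrier, it argued that two sigma bonds would have to break in a single transition state. It also reasoned that the trifluoromethyl group would destabilize the cationic character at C2 and that the ortho chlorine would twist the ring somewhat out of conjugation.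

The two ring bonds that break, C6-C7 and C2-O9, are what there is to look at along the path, by length and by bond order. By bond order is meant the Wiberg bond order in the IAO basis, by charge the IAO charge. The level is B3LYP-D3(BJ)/def2-SVP in the gas phase and the energies are given in electronic energy, unless something else is named; a barrier is counted from the minimum at the reactant end of the path. In the computed ring, at 50% of the stretch of the path in which the bonds change the electronic energy at B3LYP-D3(BJ)/def2-SVP in the gas phase is 34.7 kcal/mol above the minimum at the reactant end of the path, with C6-C7 at 1.66 Å (bond order 0.74), C2-O9 at 2.16 Å (0.31).

Where on this stretch does the energy maximum lie? The transition state comes at 58% of the stretch of the path in which the bonds change. The blind forecast that the transition state would be central holds: judged by how far the bond changes have come, the transition state is central.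

How high is that maximum? The saddle point gives a barrier in electronic energy above the minimum at the reactant end of the path at B3LYP-D3(BJ)/def2-SVP in the gas phase that comes to 36.4 kcal/mol. Beside this value stands a barrier in electronic energy above the minimum at the reactant end of the path at ωB97M-V/def2-TZVP//B3LYP-D3(BJ)/def2-SVP in the gas phase that comes to 44.8 kcal/mol. On the height of the climb, the blind forecast of 38.0 kcal/mol for the barrier in electronic energy above the minimum at the reactant end of the path at B3LYP-D3(BJ)/def2-SVP in the gas phase came out 1.6 kcal/mol too high, which counts as a hit.

Do the two ring bonds change together or one after the other? The answer lies in the place on the path where each bond has gone through the midpoint of its change. C2-O9 is half changed at 40% of the stretch of the path in which the bonds change, and C6-C7 is half changed at 64% of that stretch. At the transition state, C6-C7 is less advanced than C2-O9. As to the sequence, the blind forecast that C2-O9 would change before C6-C7 along the path holds: along the path C6-C7 lags behind C2-O9. The forecast that the path would run in one stage holds: along the path the bonds change in one stage.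

The next place to look is past the saddle point, at the same two ring bonds. At 73% of the stretch of the path in which the bonds change the electronic energy at B3LYP-D3(BJ)/def2-SVP in the gas phase is 30.2 kcal/mol above the minimum at the reactant end of the path, with C6-C7 at 1.90 Å (bond order 0.33), C2-O9 at 2.28 Å (0.04).

At 73% of that stretch the path is not yet at its end: the energy there lies 49.3 kcal/mol above the minimum at the product end of the path. The step has a reaction energy of -19.1 kcal/mol in electronic energy between the minima at the two ends of the path at B3LYP-D3(BJ)/def2-SVP in the gas phase.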